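In this case the forecaster could see the structures, the bonds that change, the level and the medium; it could see no number of the calculation. The step as drawn is `C[C:8](C)(/[CH:7]=[CH:4]/c1ccccc1F)[S:2][C:3]#[N:9]>>C[C:8](C)=[CH:7][C@H:4](c1ccccc1F)[N:9]=[C:3]=[S:2]`. As drawn, from left to right, this step is a [3,3]-sigmatropic rearrangement of an allylic cyanate or thiocyanate to an isocyanate or isothiocyanate.

On the left, S2 is bonded to C3, the carbon of the cyano group, and to C8, a tertiary carbon that carries two methyl groups. C8 is joined to C7, C7 is joined to C4 by the double bond, and C4 carries the fluorophenyl ring. On the right, the nitrogen N9 sits on C4, and the sulfur S2 ends up as the terminal atom of the isothiocyanate. N9-C4 forms and S2-C8 breaks, while C8-C7 rises to a double bond, C7-C4 drops to a single bond, C3-S2 rises to a double bond and N9-C3 drops from a triple to a double bond. The reacting atoms S2, C3, N9, C4, C7 and C8 form a ring of six atoms at the transition state.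

The forecaster reasoned that the tertiary centre at C8 would weaken S2-C8. It expected that bond to lengthen a great deal before N9 had closed in on C4. It pictured a transition state with partial positive charge on the allyl fragment and partial negative charge on the thiocyanate fragment. The forecaster thought that the fluorophenyl ring on C4 would conjugate with the allyl system and stabilize that charge at the carbon where the new bond forms. It reasoned that both effects should lower the barrier relative to a simple unsubstituted allyl thiocyanate. For the geometry, S2-C8 was expected to be stretched well beyond a normal single bond. N9-C4 was expected to be noticeably shorter than S2-C8, since nitrogen is smaller. The forecaster judged both bonds to be roughly midway between their reactant and product values, and it concluded that the transition state would be central.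

The energies come next. What follows is electronic energy at ωB97M-V/def2-TZVP on geometries from B3LYP-D3(BJ)/def2-SVP in the gas phase, with each barrier counted from the reactant at its lowest located minimum, wherever nothing else is named. Over the whole step the calculation places a reaction energy of -2.3 kcal/mol at ωB97M-V/def2-TZVP//B3LYP-D3(BJ)/def2-SVP in the gas phase, in electronic energy, between the reactant and the product, each at its lowest located minimum. The climb itself comes out as a barrier of 22.8 kcal/mol at ωB97M-V/def2-TZVP//B3LYP-D3(BJ)/def2-SVP in the gas phase, in electronic energy, above the reactant at its lowest located minimum. The blind forecast of 27.0 kcal/mol for the barrier in electronic energy above the reactant at its lowest located minimum at ωB97M-V/def2-TZVP//B3LYP-D3(BJ)/def2-SVP in the gas phase came out 4.2 kcal/mol too high.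

The saddle point itself has a single imaginary frequency of 168i cm-1. N9-C4 makes up 77% of the stretching of the two forming and breaking bonds in the imaginary mode, and S2-C8 makes up 23% of the stretching of the two forming and breaking bonds in the imaginary mode. The breaking bond appears with S2-C8 measuring 1.92 Å at the reactant end of the path, and the optimised structure of the saddle point has S2-C8 measuring 3.00 Å at the transition state. The forecast of 2.55 Å for S2-C8 came out 0.45 Å too short. On the forming side the path ends with N9-C4 measuring 1.45 Å at the product end of the path, and the saddle point shows N9-C4 measuring 2.18 Å at the transition state. The forecast of 2.15 Å for N9-C4 came out 0.03 Å too short, which counts as a hit.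

The electronic structure of the same point can now be taken up. The charges are IAO charges and the bond orders are of Wiberg's kind, in the IAO basis, at B3LYP-D3(BJ)/def2-SVP. On the departing sulfur the pair of charges is 0.18 e on S2 at the reactant end of the path and -0.11 e on S2 at the transition state. On the carbon that receives the nitrogen the pair is -0.13 e on C4 at the reactant end of the path and 0.01 e on C4 at the transition state. The two bonds named in the drawing stand with N9-C4 with a bond order of 0.28 and S2-C8 with a bond order of 0.13. In the allyl unit the computed values are C8-C7 with a bond order of 1.57 and C7-C4 with a bond order of 1.31. Along the chain from S2 to N9 stand C3-S2 with a bond order of 1.55 and N9-C3 with a bond order of 2.36. N9-C4 has made 28% of its change in bond order, and S2-C8 has made 86% of its change in bond order. By this measure S2-C8 is further along than the forecaster's guess of roughly midway, and N9-C4 is less far along. The two forming and breaking bonds have made 57% of their change in bond order on average. As to the look of the saddle point, the blind forecast that the transition state would be central holds: the transition state is central.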